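`Fc1ccccc1[C@@H:6]([CH:5]=[CH2:4])[S:3][C:1]#[N:2]>>Fc1ccccc1/[CH:6]=[CH:5]/[CH2:4][N:2]=[C:1]=[S:3]`

`C1CCC([C@@H:6]([CH:5]=[CH2:4])[S:3][C:1]#[N:2])C1>>C1CCC(/[CH:6]=[CH:5]/[CH2:4][N:2]=[C:1]=[S:3])C1`

The two reactions drawn here belong to one class: read from left to right, each is a [3,3]-sigmatropic rearrangement of an allylic cyanate or thiocyanate to an isocyanate or isothiocyanate.

One group is swapped between the two starting materials: C6 carries a 2-fluorophenyl ring in the 2-fluorophenyl member and a cyclopentyl ring in the cyclopentyl member. The rest of the reacting part is drawn alike, so the bond changes can be read once for both. Each molecule is an allylic thiocyanate. C6 bears one hydrogen, a vinyl group made of C5 and the end carbon C4, and the sulfur S3. S3 is bonded to C1, and C1 is triply bonded to N2. Six reacting atoms are in play, N2, C1, S3, C6, C5 and C4, and at the transition state they form a ring of six atoms. The new bond N2-C4 forms, and S3-C6 breaks. C1-S3 rises to a double bond, and N2-C1 goes from a triple to a double bond. C6-C5 rises to a double bond, and C5-C4 drops to a single bond. The changed group therefore sits directly on an atom that loses a bond. Each product is an allylic isothiocyanate, with N2 on C4 and the group on C6 attached to a trans double bond.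

Gaps of 1.0 kcal/mol or less are left uncalled; either member's barrier starts from the reactant at its lowest located minimum; the barriers are told in electronic energy, in the gas phase; both levels are asked on one set of geometries, optimised at B3LYP-D3(BJ)/def2-SVP. The barriers at B3LYP/def2-SVP are 12.6 kcal/mol for the 2-fluorophenyl member and 16.7 kcal/mol for the cyclopentyl member; between the two lies a gap of 4.1 kcal/mol, the 2-fluorophenyl member being the lower. At B3LYP-D3(BJ)/def2-SVP the barrier is 12.4 kcal/mol for the 2-fluorophenyl member and 16.3 kcal/mol for the cyclopentyl member: the two lie 3.9 kcal/mol apart, and the 2-fluorophenyl member has the lower barrier. From B3LYP/def2-SVP to B3LYP-D3(BJ)/def2-SVP the 2-fluorophenyl member's barrier moves by -0.2 kcal/mol and the cyclopentyl member's by -0.4 kcal/mol; the cyclopentyl member's barrier less the 2-fluorophenyl member's makes a gap of +4.1 kcal/mol before the change and of +3.9 kcal/mol after, a move of 0.2 kcal/mol. Taking the counted pairs of the class together, 206 pairs of 148 reactions, a gap moves by 0.5 kcal/mol in the median where a barrier moves by 1.5 kcal/mol (sizes alone), and by 1.2 kcal/mol or less in eight pairs of ten; of the 144 pairs whose gap is called at B3LYP/def2-SVP, the order is kept at B3LYP-D3(BJ)/def2-SVP by 132, turned round by none and too close to call for 12; this pair is one of those counted. With a further pair of the class in view, take the gap at B3LYP/def2-SVP as the estimate of the gap at B3LYP-D3(BJ)/def2-SVP, usually to within 1.2 kcal/mol; a barrier by itself moves by 1.5 kcal/mol in the median, at least twice as far as a gap (0.5 kcal/mol); what is counted is how the change of level carries through a pair, not the error of either level. This pair's gap moves by 0.2 kcal/mol, within the 1.2 kcal/mol that eight of ten keep; the order of the two holds, with the 2-fluorophenyl member the lower at B3LYP/def2-SVP as at B3LYP-D3(BJ)/def2-SVP.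

How often such an estimate holds was counted on some computed cases of the class; for further cases it may hold less often.

On the same geometries the more reliable ωB97M-V/def2-TZVP gives barriers of 22.7 kcal/mol for the 2-fluorophenyl member and 24.8 kcal/mol for the cyclopentyl member.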